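In `[BH3-:6][NH3+:4].CC[C:3](C(F)F)=[O:9]>>[BH2:6][NH2:4].CC[C@@H:3](C(F)F)[OH:9]`, the bonds to be made are H4-O9 and H6-C3, and the bonds to be broken are H4-N4 and B6-H6, all within one reaction step. The molecule that gives up H4 and H6 is ammonia borane, in which N4 is joined directly to B6; as drawn, N4 carries a formal positive charge and three hydrogens, and B6 a formal negative charge and three hydrogens. H4 is one of the hydrogens on nitrogen, H6 one of those on boron. The molecule that takes them up is a ketone, with C3 joined to O9 by a double bond. C3 bears an ethyl group and a difluoromethyl group, whose carbon stands next to C3 and carries two fluorines and one hydrogen. In the same step C3-O9 drops to a single bond. The new alcohol has the former H4 on O9 and the former H6 on C3, which is drawn as a stereocentre of defined configuration. The boron-nitrogen product has two hydrogens on B6 and two on N4, and neither atom carries a formal charge as drawn.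

Of this reaction's class 41 reactions are computed by us and summarised on a card (the numbers of one class's reactions, counted together); each is, as drawn, a transfer of two hydrogens from an amine borane to a carbonyl group; all of them pair ammonia borane with an aldehyde whose formyl group stands on a saturated carbon, or a ketone, or an amine borane with formaldehyde, an aldehyde whose formyl group stands on a saturated carbon, or a ketone; in all they have 8 to 11 non-hydrogen atoms. Measured from the separated molecules, every barrier here is an electronic energy at ωB97M-V/def2-TZVP//B3LYP-D3(BJ)/def2-SVP in the gas phase. 3.4 kcal/mol is the card's median barrier, and 1.3 kcal/mol to 7.8 kcal/mol holds eight of ten of its barriers. With each member left out in turn, the median of the others misses its barrier by 2.3 kcal/mol on the mean and comes within two kcal/mol for 46% of them. The other members' median gives this reaction 3.6 kcal/mol. For this reaction the calculation gives a barrier of 1.9 kcal/mol. That lies inside the span of the card's middle eight tenths. The estimate stands 1.7 kcal/mol too high, which is smaller than the 2.3 kcal/mol that the card errs by on the mean. At the saddle point, H4-O9 spans 1.31 Å to 1.44 Å over the card's middle eight tenths, is estimated at 1.38 Å and calculated at 1.41 Å; H6-C3 spans 1.37 Å to 1.42 Å over the card's middle eight tenths, is estimated at 1.40 Å and calculated at 1.40 Å; H4-N4 spans 1.11 Å to 1.18 Å over the card's middle eight tenths, is estimated at 1.14 Å and calculated at 1.13 Å; B6-H6 spans 1.35 Å to 1.38 Å over the card's middle eight tenths, is estimated at 1.36 Å and calculated at 1.36 Å.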